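Both paths start from the same molecule, `C/[CH:5]=[CH:6]/[CH2:9][CH2:2]/[CH:1]=[CH:4]/[N+](=O)[O-]`, an open chain with a methyl group on C5 and a nitro group on C4. Its two double bonds, C5-C6 and C1-C4, are linked through the methylene carbons C9 and C2. The six atoms C5, C6, C9, C2, C1 and C4 are the reacting atoms on both paths, and the list of bond changes is common to both. C5-C4 forms and C9-C2 breaks. C6-C9 rises to a double bond, and C2-C1 rises to a double bond. C5-C6 drops to a single bond, and C1-C4 drops to a single bond. All of this happens in the same step, and no atom enters or leaves the molecule. In each product, C5 bears the methyl group and a vinyl group built from C6 and C9. Its neighbour C4 bears the nitro group and a vinyl group built from C1 and C2. The reactant has no stereocentre, whereas each product has two, C5 and C4, joined by the new bond.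

The fork lies in the shape of the ring of six reacting atoms at the transition state, a chair on one path and a boat on the other. The chair path is `C/[CH:5]=[CH:6]/[CH2:9][CH2:2]/[CH:1]=[CH:4]/[N+](=O)[O-]>>C[C@@H:5]([CH:6]=[CH2:9])[C@@H:4]([N+](=O)[O-])[CH:1]=[CH2:2]` and ends in `C=C[C@H](C)[C@H](C=C)[N+](=O)[O-]`. The boat path is `C/[CH:5]=[CH:6]/[CH2:9][CH2:2]/[CH:1]=[CH:4]/[N+](=O)[O-]>>C[C@H:5]([CH:6]=[CH2:9])[C@@H:4]([N+](=O)[O-])[CH:1]=[CH2:2]` and ends in `[CH2:9]=[CH:6][C@@H:5](C)[C@H:4]([CH:1]=[CH2:2])[N+](=O)[O-]`. As drawn, the two products have the same connectivity and the same configuration at C4, and they differ in the configuration at C5. The structures leave several questions open. How long are the forming and the breaking bond at each transition state? How high is each barrier? Which path has the lower one, and by how much?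

By bond order is meant the Wiberg bond order in the IAO basis, by charge the IAO charge, at B3LYP-D3(BJ)/def2-SVP. The two changing sigma bonds are the place to begin. The chair saddle point has 2.16 Å for C5-C4 and 2.24 Å for C9-C2 at the chair transition state. The boat saddle point has 2.35 Å for C5-C4 and 2.39 Å for C9-C2 at the boat transition state. As for where each saddle point stands between reactant and product, the transition state is central in both paths.

Now for the heights of these two structures. Unless something else is named, an energy here is an electronic energy at ωB97M-V/def2-TZVP on geometries from B3LYP-D3(BJ)/def2-SVP in the gas phase, and a barrier is counted from the reactant at its lowest located minimum. With both saddle points in hand, going from the boat path to the chair path lowers the barrier in electronic energy above the reactant at its lowest located minimum at ωB97M-V/def2-TZVP//B3LYP-D3(BJ)/def2-SVP in the gas phase by 7.6 kcal/mol, from 44.9 kcal/mol to 37.3 kcal/mol. In the calculation, the chair path is favoured over the boat path, of the paths computed. The two products come next, each set against the common reactant. The reaction energy in electronic energy between the separate, relaxed molecules of the two sides at ωB97M-V/def2-TZVP//B3LYP-D3(BJ)/def2-SVP in the gas phase on the boat path, 0.9 kcal/mol, and that on the chair path, 1.2 kcal/mol, are about the same.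

Where do the two saddle points part in their geometry? For the forming bond, C5-C4 at the chair transition state, 2.16 Å, is shorter than that bond at the boat transition state, 2.35 Å. The breaking bond gives the second comparison: C9-C2 at the boat transition state, 2.39 Å, is longer than that bond at the chair transition state, 2.24 Å. How far have the two changing bonds come on the boat path? At the boat transition state, C5-C4 is less advanced than C9-C2. The four carbons at the ends of these two bonds raise the question of charge. The two paths are about the same in the charge on C5, the charge on C9, the charge on C2 and the charge on C4, all at the transition state. A second pair of barriers comes from the method of the geometries: the barrier in electronic energy above the reactant at its lowest located minimum at B3LYP-D3(BJ)/def2-SVP in the gas phase on the chair path, 30.4 kcal/mol, is lower than that on the boat path, 36.2 kcal/mol. How does the barrier go with the C5-C4 distance at the transition state?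

In this pair the lower barrier in electronic energy above the reactant at its lowest located minimum at ωB97M-V/def2-TZVP//B3LYP-D3(BJ)/def2-SVP in the gas phase goes with the shorter C5-C4 distance at the transition state.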